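`CC(=O)[N-:3][N+:7](C)=[CH2:2].CO[C:6](C)=[CH2:4]`

Two bonds have to be made here: C2-C6 forms and N3-C4 forms. None of the existing bonds is cut outright. C2-N7, drawn double in `CC(=O)[N-:3][N+:7](C)=[CH2:2]`, drops to a single bond, and C6-C4, the double bond of `CO[C:6](C)=[CH2:4]`, drops to a single bond as well. C2, N7 and N3 come from one molecule, C6 and C4 from the other, so a five-membered ring closes, and the result is `CO[C@:6]1(C)[CH2:2][N:7](C)[N:3](C(C)=O)[CH2:4]1`. In it C6 carries a methoxy group and a methyl group, N7 carries a methyl group and N3 an acetyl group.

The saddle point of this step was located with the endo shape, and its structure and those of the minima on both sides were optimised at B3LYP-D3(BJ)/def2-SVP. Every other level named below is an energy evaluation on those same structures.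

As a bench chemist I read a barrier as a single figure. How high is this one, and how does the figure differ when the energy is taken at another level? A word on conventions before any figure: what follows is electronic energy at B3LYP-D3(BJ)/def2-SVP in the gas phase wherever nothing else is named, with each barrier counted from the separated molecules.

At the geometry's own level the approach of C2 to C6 and of N3 to C4 costs a barrier of 14.7 kcal/mol in electronic energy above the separated molecules at B3LYP-D3(BJ)/def2-SVP in the gas phase. With the dispersion term left out, the calculation gives a barrier of 24.5 kcal/mol in electronic energy above the separated molecules at B3LYP/def2-SVP//B3LYP-D3(BJ)/def2-SVP in the gas phase. On that term itself, at B3LYP-D3(BJ)/def2-SVP, in electronic energy, the D3(BJ) dispersion term lowers the barrier, counted from the separated molecules, by 9.7 kcal/mol. Next in the list stands a barrier of 13.8 kcal/mol in electronic energy above the separated molecules at PBE0-D3(BJ)/def2-SVP//B3LYP-D3(BJ)/def2-SVP in the gas phase. The third small-basis entry is a barrier of 17.5 kcal/mol in electronic energy above the separated molecules at ωB97X-D/def2-SVP//B3LYP-D3(BJ)/def2-SVP in the gas phase. Then come the two entries with the triple-zeta basis set, of which one is a barrier of 21.3 kcal/mol in electronic energy above the separated molecules at M06-2X/def2-TZVP//B3LYP-D3(BJ)/def2-SVP in the gas phase. The other is a barrier of 21.0 kcal/mol in electronic energy above the separated molecules at ωB97M-V/def2-TZVP//B3LYP-D3(BJ)/def2-SVP in the gas phase.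

What is released once the ring is closed? The geometry's own level has a -40.8 kcal/mol reaction energy in electronic energy between the separate, relaxed molecules of the two sides at B3LYP-D3(BJ)/def2-SVP in the gas phase. For the last level of the list the computed value is a -42.8 kcal/mol reaction energy in electronic energy between the separate, relaxed molecules of the two sides at ωB97M-V/def2-TZVP//B3LYP-D3(BJ)/def2-SVP in the gas phase.

Now the shifts against the geometry's own level, in the same order. To begin, going from B3LYP-D3(BJ)/def2-SVP to PBE0-D3(BJ)/def2-SVP//B3LYP-D3(BJ)/def2-SVP, in electronic energy in the gas phase, moves the barrier, counted from the separated molecules, by 1.0 kcal/mol, which counts as about the same. Next, going from B3LYP-D3(BJ)/def2-SVP to ωB97X-D/def2-SVP//B3LYP-D3(BJ)/def2-SVP, in electronic energy in the gas phase, raises the barrier, counted from the separated molecules, by 2.8 kcal/mol. Then, going from B3LYP-D3(BJ)/def2-SVP to M06-2X/def2-TZVP//B3LYP-D3(BJ)/def2-SVP, in electronic energy in the gas phase, raises the barrier, counted from the separated molecules, by 6.6 kcal/mol. Finally, going from B3LYP-D3(BJ)/def2-SVP to ωB97M-V/def2-TZVP//B3LYP-D3(BJ)/def2-SVP, in electronic energy in the gas phase, raises the barrier, counted from the separated molecules, by 6.3 kcal/mol. Endo and exo go by the alkene's methyl group here, and not by its ether group.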